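Question: in the step `C[S@@:1](=[O:5])[S:2][CH2:4]C1CCCC1>>C[S:1][OH:5].C1CCC([CH:4]=[S:2])C1`, which bonds change between the two sides, and how far is the step's reaction energy corrected?

The ring in which the bonds change has five atoms: H4, O5, S1, S2 and C4. As drawn, from left to right, this step is a syn elimination of a thiosulfinate over five centres, giving a thiocarbonyl compound and a sulfenic acid. The reactant `C[S@@:1](=[O:5])[S:2][CH2:4]C1CCCC1` is a single molecule with two sulfur atoms joined to each other. S1 is drawn as a stereocentre and bears a methyl group and the doubly bonded oxygen O5. S2 links S1 to C4, a methylene carbon that bears H4, a further hydrogen and a cyclopentyl group. The product side holds two molecules. In the sulfenic acid `C[S:1][OH:5]`, S1 keeps its methyl group and has no stereo mark, and O5 carries the former H4. In the thiocarbonyl compound `[S:2]=[CH:4]C1CCCC1`, C4 bears the cyclopentyl group and the remaining hydrogen, and S2 is the terminal atom. One bond is new on the product side: H4-O5. Two bonds are gone: H4-C4 breaks, and S2-S1 breaks. C4-S2 rises to a double bond. S1-O5 drops to a single bond.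

Throughout this class one molecule becomes two; energies, geometries and harmonic frequencies alike come from B3LYP-D3(BJ)/def2-SVP, gas phase; both reaction energies are differences between the separate, relaxed molecules of the two sides, product side less reactant side. This step's reaction energy is 16.3 kcal/mol in electronic energy and 13.8 kcal/mol with zero-point energy: a correction of -2.5 kcal/mol. The correction is a change in zero-point energy, the energy that every vibration keeps even at absolute zero: one molecule ends as two, so some vibrations have turned into free motion, and the product side holds less zero-point energy. For the 8,144 computed steps of whatever class in which one molecule becomes two, the largest with 24 non-hydrogen atoms, the median of the corrections is -3.8 kcal/mol and four in five fall between -5.0 kcal/mol and -2.4 kcal/mol; for any such step of a class not counted here: take 3.8 kcal/mol off its electronic reaction energy; margin 1.4 kcal/mol. The 83 steps counted for this class have their median correction at -2.5 kcal/mol, and four in five of the corrections lie between -2.8 kcal/mol and -2.0 kcal/mol; this step's own correction lies inside that range. On a further step of the class the estimate of the reaction energy with zero-point energy is its electronic reaction energy less 2.5 kcal/mol, give or take 0.5 kcal/mol, as far as that range reaches from the median; neither margin says how accurate a reaction energy is at this level: each measures the spread of the correction. For this step the coarser estimate is 12.5 kcal/mol, the computed value 13.8 kcal/mol: 1.3 kcal/mol away, inside the coarser rule's margin of 1.4 kcal/mol. With the class's median, 16.3 kcal/mol less 2.5 kcal/mol, the estimate for this step, 13.8 kcal/mol, meets the computed value to the tenth; of the two the class's rule lands nearer.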